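`C[N:6]=[N+:2]=[N-:9].CCCC[C:4]#[CH:1]`

As drawn, with a methyl group on N6 and a butyl chain on C4, the reaction is `C[N:6]=[N+:2]=[N-:9].CCCC[C:4]#[CH:1]>>CCCC[c:4]1[n:6](C)[n:2][n:9][cH:1]1`. C1 carries a hydrogen, and N9 is the terminal nitrogen of the azide. Two bonds must form: N6-C4 and N9-C1. In the product N6 and C4 are neighbours in a ring of five atoms, so the methyl and butyl groups stand on adjacent ring atoms. The step drawn here, read from left to right, is a 1,3-dipolar cycloaddition of an azide to an alkyne.

How high should the climb be? The forecaster reasoned that neither partner carried an activating group. It reasoned that a plain alkyl alkyne would be a sluggish partner for an azide. The forecaster judged that methyl and butyl on neighbouring atoms would add to the barrier. It expected the bending of both linear partners to add further. The forecaster expected the step to release energy, with two pi bonds traded for two sigma bonds in a new triazole ring.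

What has to be settled ahead of any height? The level is ωB97M-V/def2-TZVP//B3LYP-D3(BJ)/def2-SVP in the gas phase, the energies are given in electronic energy and a barrier is counted from the separated molecules, unless something else is named. On that footing, the calculation finds a 20.3 kcal/mol barrier in electronic energy above the separated molecules at ωB97M-V/def2-TZVP//B3LYP-D3(BJ)/def2-SVP in the gas phase. The blind forecast of 25.0 kcal/mol for the barrier in electronic energy above the separated molecules at ωB97M-V/def2-TZVP//B3LYP-D3(BJ)/def2-SVP in the gas phase came out 4.7 kcal/mol too high.

A sceptic asks next whether a bare electronic figure is the whole answer. Zero-point energy is the first term to check, and here it yields a 20.9 kcal/mol barrier in electronic energy with zero-point energy above the separated molecules at ωB97M-V/def2-TZVP//B3LYP-D3(BJ)/def2-SVP in the gas phase. The enthalpy of activation is the difference in enthalpy between the transition state and the starting molecules, the heat taken up in reaching the saddle point at constant pressure. Enthalpy yields a 20.6 kcal/mol barrier in enthalpy above the separated molecules at ωB97M-V/def2-TZVP//B3LYP-D3(BJ)/def2-SVP in the gas phase. Free energy is the next kind to ask about, and it comes as a 32.4 kcal/mol barrier in free energy (harmonic, 1 atm) above the separated molecules at ωB97M-V/def2-TZVP//B3LYP-D3(BJ)/def2-SVP in the gas phase. How much hangs on the treatment of the low modes? That treatment brings a 33.4 kcal/mol barrier in free energy (low modes after Grimme, 1 atm) above the separated molecules at ωB97M-V/def2-TZVP//B3LYP-D3(BJ)/def2-SVP in the gas phase. And the standard state? The other choice brings a 30.5 kcal/mol barrier in free energy (harmonic, 1 M) above the separated molecules at ωB97M-V/def2-TZVP//B3LYP-D3(BJ)/def2-SVP in the gas phase. Both choices at once bring a 31.5 kcal/mol barrier in free energy (low modes after Grimme, 1 M) above the separated molecules at ωB97M-V/def2-TZVP//B3LYP-D3(BJ)/def2-SVP in the gas phase.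

One question is still open: from where is the climb counted? The two partners also form a complex at the reactant end of the path. Counted from there, the calculation has a 24.8 kcal/mol barrier in electronic energy above the complex of the two partners at ωB97M-V/def2-TZVP//B3LYP-D3(BJ)/def2-SVP in the gas phase. Free energy from the same complex comes as a 26.5 kcal/mol barrier in free energy (harmonic, 1 atm) above the complex of the two partners at ωB97M-V/def2-TZVP//B3LYP-D3(BJ)/def2-SVP in the gas phase. How far apart do the two zeros lie? Counted from the complex of the two partners the barrier in electronic energy at B3LYP-D3(BJ)/def2-SVP in the gas phase is 6.0 kcal/mol higher than counted from the separated molecules. Keep basis-set superposition in mind: with a double-zeta basis, partners that sit close use each other's basis functions, so the complex and the saddle point both come out a few kcal/mol too low relative to the separated molecules.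

Where does the step lead? The path ends with a -70.1 kcal/mol reaction energy in electronic energy between the minima at the two ends of the path at ωB97M-V/def2-TZVP//B3LYP-D3(BJ)/def2-SVP in the gas phase. The geometry method gives a -68.6 kcal/mol reaction energy in electronic energy between the minima at the two ends of the path at B3LYP-D3(BJ)/def2-SVP in the gas phase. The separated molecules give a -75.0 kcal/mol reaction energy in electronic energy between the separate, relaxed molecules of the two sides at ωB97M-V/def2-TZVP//B3LYP-D3(BJ)/def2-SVP in the gas phase. The blind forecast of -52.0 kcal/mol for the reaction energy in electronic energy between the separate, relaxed molecules of the two sides at ωB97M-V/def2-TZVP//B3LYP-D3(BJ)/def2-SVP in the gas phase came out 23.0 kcal/mol too high.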